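Take the drawing first, and claim nothing beyond it: `c12O[C@@H](CCc1cccc2)C[N:6](CCNc1ncccn1)CCC[CH2:5][Br:9]>>[Br-:9].[C@H]1(C[N+:6]2(CCNc3ncccn3)CCC[CH2:5]2)Oc2c(cccc2)CC1`. What sits on the reacting atoms? In the reactant, C5 is a methylene carbon at the tip of a four-carbon chain, and it carries Br9. N6 bears that chain, a two-carbon link to a pyrimidinylamino group, and a methylene attached to the oxygen-containing fused ring system. The product side shows bromide and a cation holding a five-membered ring. In that cation N6 carries the formal positive charge. Which bonds must change? C5-N6 forms and Br9-C5 breaks.

The step is a ring closure in which an amine drives out bromide from its own chain.

What could be argued before any calculation? The forecaster reasoned that a neutral molecule parting into a cation and an anion should pay heavily for that separation of charge. It thought the transition state should be late and strongly polarised. The forecaster argued that the small cost in frozen rotors and the good leaving group should bring the barrier down. It reasoned that the ionic character should stretch Br9-C5 strongly, and it expected C5-N6 to stay clearly longer than in the product.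

Those are arguments, so the first thing to establish is the geometry. The optimised saddle point shows lengths of 1.98 Å for C5-N6 and 2.59 Å for Br9-C5 at the saddle point. Each distance needs a yardstick, and the calculation supplies a Br9-C5 distance of 1.96 Å in the path's first minimum and a C5-N6 distance of 1.53 Å at the path's product end. The blind guess of 2.10 Å for C5-N6 at the transition state came out 0.12 Å too long. On the leaving side, the guess of 2.60 Å for Br9-C5 was 0.01 Å too long.

How much bonding do those distances stand for? The Wiberg bond orders come from GFN2-xTB. The calculation sets a C5-N6 bond order of 0.37 in the transition structure beside a Br9-C5 bond order of 0.50.

Only now can the height be asked about, and a sceptic will first want to know where the figures come from.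

The energies and coordinates were computed with a neural network potential named OrbMol v2. Gas-phase free energy (low modes after Grimme, 1 atm and 298 K) is meant, measured from the path's first minimum, unless said otherwise. For this step the climb comes out as a barrier of 29.9 kcal/mol. The blind guess of 23.0 kcal/mol for the barrier ended up 6.9 kcal/mol too low. The barrier comes from a single initial conformer.

One thing remains to ask: how do the two sides of the step compare? The computed figure is a reaction energy of 17.9 kcal/mol, between the two end minima, the products lying together as an ion pair. The potential was built to copy ωB97M-V/def2-TZVPD. The uphill reaction energy belongs to the gas phase. A polar solvent stabilises the ammonium and bromide ions, and there such a ring closure runs downhill.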